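`COC(=O)[C@H]1C[C@:4]2(C)[N:6]=[N:1][C@H:3]1[N:2]=[N:9]2`

Notes to self, groups first: C4 carries a methyl group, C3 carries a hydrogen, the ring carbon next to C3 carries a methyl ester, and the methylene carbon next to C4 carries only its two hydrogens. The step as drawn is `COC(=O)[C@H]1C[C@:4]2(C)[N:6]=[N:1][C@H:3]1[N:2]=[N:9]2>>COC(=O)[C@H]1C[C:4](C)=[N:6][N:1]=[CH:3]1.[N:2]#[N:9]`. The step drawn here, read from left to right, is a retro-Diels-Alder loss of dinitrogen from the bicyclic adduct of an azine and an alkene. The reactant is one bicycle with two bridgehead carbons and three bridges of two atoms each. C3 and C4 are the bridgeheads. One bridge is N1 and N6, doubly bonded to each other; another is N2 and N9, also doubly bonded; the third is the ester-bearing carbon and the methylene carbon. The product side has two molecules. One is a single six-membered ring of four carbons and two adjacent nitrogens. The other is dinitrogen, made up of N2 and N9. Two bonds break: C4-N9 and N2-C3. No pair of atoms is newly joined as drawn. C4-N6 rises to a double bond, and so does C3-N1. N1-N6 drops to a single bond. N9-N2 rises to a triple bond. C3 and C4 are stereocentres in the reactant as drawn, and neither is one in the product. By reaction energy is meant the difference between the separate, relaxed molecules of the two sides; electronic energies in the gas phase are used throughout; both levels are run on one set of geometries, from B3LYP-D3(BJ)/def2-SVP. From B3LYP/def2-SVP to B3LYP-D3(BJ)/def2-SVP this step's reaction energy goes from -37.9 kcal/mol to -33.0 kcal/mol; the shift is +4.9 kcal/mol. In this class, with 538 steps counted, the median shift is +5.4 kcal/mol and eight of ten fall between +4.8 kcal/mol and +5.9 kcal/mol; this step is among those counted and lies inside that span. For a further step in this class, the estimate of the reaction energy at B3LYP-D3(BJ)/def2-SVP is the value at B3LYP/def2-SVP plus 5.4 kcal/mol, with a margin of 0.6 kcal/mol, as far as that span reaches from the median; what the margin covers is the shift's spread among the counted steps, not the error of either level. For this step the rule yields -37.9 kcal/mol plus 5.4 kcal/mol, that is -32.5 kcal/mol, where B3LYP-D3(BJ)/def2-SVP gives -33.0 kcal/mol; the difference, 0.5 kcal/mol, is inside the margin.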